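A forecaster was shown the two structures, the list of changing bonds and the setting of the calculation, and nothing numerical. The reactant is `C=C=C(C)C(=O)CC`, with labels `C=[C:3]=[C:9](C)[C:5](=O)[CH2:7]C`, and the product is `C=C1C(=O)[C@]1(C)CC`, with labels `C=[C:3]1[C:5](=O)[C@:9]1(C)[CH2:7]C`. Read off the drawings, the matter is this. In the reactant C9 carries a methyl group and the carbonyl carbon C5, and it is doubly bonded to C3, the middle carbon of the cumulated pair of double bonds. C5 in turn carries the ethyl group through C7. In the product a ring of three carbons is present, made of C3, C5 and C9, and the ethyl group sits on C9. So C5-C3 forms, C7-C9 forms and C7-C5 breaks, while C9-C3 drops to a single bond. The four reacting atoms make up a ring of four at the saddle point.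

The forecaster reasoned that the migrating ethyl carbon would have to bridge C5 and C9 through one partly broken and one partly made bond. It reasoned that this bridging would be costly, and that the closing of the ring would give back only a small part of the cost. The forecaster judged the product to be a high-lying species, and it expected the cumulated double bonds to be given up as well. The forecaster argued that the methyl group on C9 would offer weak support to any positive character arising there, and that an ethyl group should migrate poorly. The barrier was expected to be very demanding for these reasons. The forecaster inferred that a step so costly in energy should have a late transition state. It pictured the new ring largely closed at that point, and it expected C7 to be closer to C9 than to C5.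

Bond orders (Wiberg, IAO basis) and IAO charges are ours, at B3LYP-D3(BJ)/def2-SVP on the geometries of the RGD1 data set. The saddle point and the energies are that set's own: electronic energies at B3LYP-D3/TZVP in the gas phase, each side as the set optimised it. The set assigned the saddle point to this reaction with a trained classifier, and it reports no path followed from it at a DFT level.

The geometry of the saddle point comes before the energies. For the three bonds that form or break, the calculation gives lengths of 2.39 Å for C7-C9 and 1.56 Å for C5-C3 and 1.93 Å for C7-C5 at the transition state. The bond orders describe the same picture from another side: the calculation finds C5-C3 with a bond order of 0.78, C7-C5 with a bond order of 0.45 and C7-C9 with a bond order of 0.23. The fourth bond of the reacting ring appears as C9-C3 with a bond order of 1.23. On the shares of change: C5-C3 stands at 76% of its change in bond order, and C7-C9 stands at 23% of its change in bond order. For the migrating carbon and its old partner, C7-C5 stands at 54% of its change in bond order. Over the set, the three forming and breaking bonds have made 51% of their change in bond order on average. The calculation also assigns a synchronicity of 0.73 at the transition state.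

The charges on the migrating carbon and on the carbonyl carbon are part of the same picture: the calculation gives a charge of -0.20 e on C7 at the transition state and a charge of 0.30 e on C5.

The energies come next. The calculation gives a barrier of 92.9 kcal/mol above the reactant. For the two sides it gives a 26.7 kcal/mol reaction energy. For the way back it gives a reverse barrier above the product that comes to 66.1 kcal/mol.

What remains is the comparison, item by item. On the height of the barrier: the blind forecast of 68.0 kcal/mol for the barrier was 24.9 kcal/mol too low. On the bond between the ethyl carbon and its new partner: the blind forecast of 2.05 Å for C7-C9 at the transition state was 0.34 Å too short. On the bond between the ethyl carbon and the carbonyl carbon: the forecast of 2.15 Å for C7-C5 was 0.22 Å too long. On the position of the saddle point: the blind forecast that the transition state would be late does not hold: this is a central transition state.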